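`CC[C@@:8]1(c2cccc(Cl)c2)[CH2:9][C:7](=O)[O:2]1>>CC[C:8](c1cccc(Cl)c1)=[CH2:9].O=[C:7]=[O:2]`

`CC[C@@:8]1(C2CC2)[CH2:9][C:7](=O)[O:2]1>>CC[C:8](C1CC1)=[CH2:9].O=[C:7]=[O:2]`

Read from left to right, both reactions drawn here are of one class: each is a loss of carbon dioxide from a beta-lactone ([2+2] cycloreversion to an alkene).

The two structures differ in one group, the group on C8: a 3-chlorophenyl ring in the 3-chlorophenyl member, a cyclopropyl ring in the cyclopropyl member. In the 3-chlorophenyl member the chlorine stands at the meta position of the aromatic ring, away from the reacting atoms. The rest of the two drawings is alike. Each reactant is a beta-lactone, a cyclic ester with a four-membered ring of three carbons and one oxygen. Within that ring, C8 is bonded to the ring oxygen O2 and to the methylene carbon C9, C9 to the carbonyl carbon C7, and C7 to O2. C8 also carries an ethyl group and no hydrogen. In both members the ring bonds C9-C7 and C8-O2 break, and no bond forms between atoms that were apart in the reactant. C9-C8 rises to a double bond, and O2-C7 rises to a double bond. The changed group is attached directly to C8, a reacting atom. The products are carbon dioxide, built from C7, O2 and the carbonyl oxygen, and an alkene in which C9 is a methylene end and C8 bears the ethyl group and the varied group.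

All barriers here are electronic energies in the gas phase; the two barriers have one kind of zero: the reactant at its lowest located minimum; gaps of 1.0 kcal/mol or less are left uncalled; the energies at both levels rest on the geometries optimised at B3LYP-D3(BJ)/def2-SVP.

For the 3-chlorophenyl member the barrier at B3LYP-D3(BJ)/def2-SVP is 33.2 kcal/mol, for the cyclopropyl member it is 31.4 kcal/mol; the gap is 1.8 kcal/mol, and the lower barrier is the cyclopropyl member's.

The 3-chlorophenyl member comes to a barrier of 29.2 kcal/mol at B3LYP-D3(BJ)/def2-TZVP, the cyclopropyl member to one of 26.7 kcal/mol, a gap of 2.5 kcal/mol with the cyclopropyl member as the lower.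

With the change of level the 3-chlorophenyl member's barrier moves by -4.0 kcal/mol and the cyclopropyl member's by -4.7 kcal/mol; the cyclopropyl member's barrier less the 3-chlorophenyl member's makes a gap of -1.8 kcal/mol before the change and of -2.5 kcal/mol after, a move of 0.7 kcal/mol.

For the 196 pairs counted in this class, which 106 reactions make up, a barrier's move has a median size of 3.4 kcal/mol, a gap's move one of 0.5 kcal/mol, and eight of ten gaps move by no more than 1.0 kcal/mol; counted over the 151 pairs whose gap is called at B3LYP-D3(BJ)/def2-SVP: the same order at B3LYP-D3(BJ)/def2-TZVP in 140, the other order in none, too close to call in 11; this pair is among those counted.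

When a further pair of the class is taken up, what the gap is at B3LYP-D3(BJ)/def2-SVP serves as the estimate at B3LYP-D3(BJ)/def2-TZVP, and 1.0 kcal/mol is what eight of ten keep within; against a gap's 0.5 kcal/mol, a barrier's own median move is 3.4 kcal/mol: twice as much or more; none of these numbers says how accurate either level is.

This pair's own move of the gap, 0.7 kcal/mol, lies within the 1.0 kcal/mol of eight in ten; the order of the two holds, with the cyclopropyl member the lower at B3LYP-D3(BJ)/def2-SVP as at B3LYP-D3(BJ)/def2-TZVP.

How often such an estimate holds was counted on some computed cases of the class; for further cases it may hold less often.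

B3LYP-D3(BJ)/def2-TZVP puts the barriers too low: on the same geometries ωB97M-V/def2-TZVP gives 39.1 kcal/mol for the 3-chlorophenyl member and 35.6 kcal/mol for the cyclopropyl member.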